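Which bonds change in the step `C[Si](C)(C)O[C@H:7]1[CH2:3][N:2](C)[C:8]1=O>>C[N:2]=[C:8]=O.C[Si](C)(C)O[CH:7]=[CH2:3]`, and where does this step stand in its class?

C7-C8 and C3-N2 have to break, and no bond forms between atoms that are unbonded in the reactant. As drawn, from left to right, this step is a [2+2] cycloreversion of a beta-lactam to an alkene and an isocyanate. The reactant `CN1C[C@H](O[Si](C)(C)C)C1=O` is a lactam with a four-membered ring. With its labels, `C[Si](C)(C)O[C@H:7]1[CH2:3][N:2](C)[C:8]1=O`, the ring runs from C7 to C3, on to N2, on to C8 and back to C7. C8 is the carbonyl carbon of the amide link to N2, and N2 carries a methyl group. C3 is a methylene carbon with two hydrogens. C7 carries one hydrogen and a trimethylsilyloxy group, and it is the one stereocentre drawn. One product, `C[N:2]=[C:8]=O`, is methyl isocyanate: its chain runs from the methyl group through N2 and C8 to the oxygen, and N2-C8 rises to a double bond. The other product, `[CH2:3]=[CH:7]O[Si](C)(C)C`, is trimethylsilyl vinyl ether, and C7-C3 rises to a double bond in it. C3 is the terminal methylene of this alkene, and C7, the alkene carbon with the trimethylsilyloxy group and one hydrogen, is no longer a stereocentre.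

The energies are electronic, in the gas phase; the two levels differ in how the energy is computed, not in the structures: the geometries are those of B3LYP-D3(BJ)/def2-SVP; each reaction energy is taken between the separate, relaxed molecules of the two sides. This step's reaction energy is 12.8 kcal/mol at M06-2X/def2-TZVP and 15.4 kcal/mol at ωB97M-V/def2-TZVP: the reaction energy shifts by +2.6 kcal/mol. For this class (46 counted steps), the same change of level shifts the reaction energy by +2.5 kcal/mol in the median, by +1.6 kcal/mol to +3.2 kcal/mol in eight of ten; this step is among those counted and lies inside that span. With a further step of this class in hand, the estimate of the reaction energy at ωB97M-V/def2-TZVP is the value at M06-2X/def2-TZVP plus 2.5 kcal/mol, allowing 0.9 kcal/mol (how far that span reaches from its median); the margin tells how well the one level can stand in for the other in this class, not how accurate either is. For this step the rule yields 12.8 kcal/mol plus 2.5 kcal/mol, that is 15.3 kcal/mol; the value computed at ωB97M-V/def2-TZVP is 15.4 kcal/mol, a gap of 0.1 kcal/mol, inside the margin.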